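The bonds to be broken in `CCC(=O)[C@H:7]1[CH2:5][C:4](=O)[O:3]1>>CCC(=O)[CH:7]=[O:3].O=[C:4]=[CH2:5]` are C5-C7 and O3-C4. The step drawn here, read from left to right, is a [2+2] cycloreversion of a beta-lactone to a ketene and a carbonyl compound. The reactant is a four-membered cyclic ester with one substituent on its ring. C4 is the carbonyl carbon of the ester, bonded to the ring oxygen O3 and to the methylene carbon C5. C7, the one stereocentre of the reactant, links C5 and O3 and bears a hydrogen and a propanoyl group. On the product side, no pair of atoms is joined that was apart in the reactant. C5-C4 rises to a double bond in ketene, where C5 is a terminal methylene and C4 is doubly bonded to both C5 and its oxygen. C7-O3 rises to a double bond in the second product, an aldehyde with C7 as its carbonyl carbon, bonded directly to the ketone carbon of the propanoyl group. Each reaction energy is taken between the separate, relaxed molecules of the two sides; the energies are electronic, in the gas phase; only the level of the energy changes: the geometries are those of B3LYP-D3(BJ)/def2-SVP. This step's reaction energy reads 32.4 kcal/mol at M06-2X/def2-TZVP and 33.4 kcal/mol at ωB97M-V/def2-TZVP, a shift of +1.0 kcal/mol. In this class, with 167 steps counted, the shift has its median at +1.6 kcal/mol; +1.0 kcal/mol to +2.1 kcal/mol holds eight of ten; this step is among those counted and lies at the lower end of that span. On a further step of the class, the reaction energy at ωB97M-V/def2-TZVP is estimated as the one at M06-2X/def2-TZVP plus 1.6 kcal/mol; the margin is 0.6 kcal/mol, that span's farthest reach from its median; the margin tells how well the one level can stand in for the other in this class, not how accurate either is. Worked on this step, 32.4 kcal/mol plus 1.6 kcal/mol makes 34.0 kcal/mol, against 33.4 kcal/mol at ωB97M-V/def2-TZVP; 0.6 kcal/mol apart, inside the margin.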